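Around the reacting atoms of the azomethine ylide `C/[N+:5]([CH2-:1])=[CH:4]\[C:6](C)=O`, C1 is a bare methylene end, N5 bears a methyl group, and C4 bears one hydrogen and an acetyl group whose carbonyl carbon is C6. The drawing gives N5 a positive and C1 a negative formal charge. In the alkyne `c1cc(C[C:8]#[CH:3])co1`, the triple bond C3-C8 ends in a hydrogen on C3, and C8 bears a furylmethyl arm, a methylene link to a furan ring. C1 and C4 are the two ends that can bond to the alkyne, and C3 and C8 are the two carbons that can receive them, so there are two ways to pair them.

One path, named substituted carbon at unsubstituted carbon, is `C/[N+:5]([CH2-:1])=[CH:4]\[C:6](C)=O.c1cc(C[C:8]#[CH:3])co1>>C[N:5]1[CH2:1][C:8](Cc2ccoc2)=[CH:3][C@@H:4]1[C:6](C)=O`: C4-C3 and C1-C8 form. In `C[C:6](=O)[C@H:4]1[CH:3]=[C:8](Cc2ccoc2)[CH2:1][N:5]1C` the acetyl-bearing C4 lies next to C3, which keeps its hydrogen, and the arm-bearing C8 lies next to C1. The rival path, named substituted carbon at substituted carbon, is `C/[N+:5]([CH2-:1])=[CH:4]\[C:6](C)=O.c1cc(C[C:8]#[CH:3])co1>>C[N:5]1[CH2:1][CH:3]=[C:8](Cc2ccoc2)[C@@H:4]1[C:6](C)=O`: C4-C8 and C1-C3 form. In `C[C:6](=O)[C@H:4]1[C:8](Cc2ccoc2)=[CH:3][CH2:1][N:5]1C` the acetyl-bearing C4 and the arm-bearing C8 are ring neighbours, and C1 lies next to C3. Each product is a five-membered ring with one nitrogen and one carbon-carbon double bond.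

The forecaster reasoned that the main interaction would run from the filled orbital of the ylide to the empty orbital of the alkyne. It reasoned that C1 would be the nucleophilic end and that the acetyl group would make C4 the electrophilic end, which is probably mistaken: the enolate-like C4 is more likely the nucleophilic end, and the iminium-like C1 the electrophilic one. On the forecaster's premise, C1 should attack the terminal carbon C3, where the empty orbital should be largest and the approach should be least obstructed. C4 would then meet C8, which the forecaster took, probably mistakenly, for the alkyne carbon richer in electrons; an alkyl arm usually makes the terminal carbon, here C3, the richer one. The forecaster thought that the acetyl group and the furylmethyl arm would stand apart at the barrier, because the bond between C4 and C8 should form late. The forecaster expected that the substituted carbon at substituted carbon path would have the lower barrier.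

Energies are given in electronic energy at ωB97M-V/def2-TZVP//B3LYP-D3(BJ)/def2-SVP in the gas phase and a barrier is counted from the separated molecules, unless something else is named. The blind forecast that the substituted carbon at substituted carbon path would have the lower barrier does not hold: the barrier in electronic energy above the separated molecules at ωB97M-V/def2-TZVP//B3LYP-D3(BJ)/def2-SVP in the gas phase on the substituted carbon at substituted carbon path, 4.1 kcal/mol, and that on the substituted carbon at unsubstituted carbon path, 3.8 kcal/mol, are about the same.

As a single gap, the barrier in electronic energy above the separated molecules at ωB97M-V/def2-TZVP//B3LYP-D3(BJ)/def2-SVP in the gas phase of the substituted carbon at unsubstituted carbon path and that of the substituted carbon at substituted carbon path lie 0.3 kcal/mol apart, which counts as about the same. The substituted carbon at unsubstituted carbon path and the substituted carbon at substituted carbon path lie too close to name a winner.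

The transition states come next. In both of them the carbonyl group on C4 stands s-cis. Bond orders are Wiberg bond orders in the IAO basis and charges are IAO charges, at B3LYP-D3(BJ)/def2-SVP. On position along the path, the transition state is early in both paths, and the two paths are about the same in the mean share of their change in bond order that the two forming bonds have made and the charge on C1, all at the transition state. On synchronicity, the synchronicity at the transition state of the substituted carbon at substituted carbon path, 0.80, is smaller than that at the transition state of the substituted carbon at unsubstituted carbon path, 0.89.

The charges on the reacting carbons can be set beside each other as well. The substituted carbon at unsubstituted carbon path shows a charge of -0.18 e on C4 at the transition state of the substituted carbon at unsubstituted carbon path, a charge of -0.25 e on C3 and a charge of -0.07 e on C8. The substituted carbon at substituted carbon path shows a charge of -0.20 e on C4 at the transition state of the substituted carbon at substituted carbon path, a charge of -0.26 e on C3 and a charge of -0.05 e on C8.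

Beyond the transition states lie the two products, and for them the reaction energy in electronic energy between the separate, relaxed molecules of the two sides at ωB97M-V/def2-TZVP//B3LYP-D3(BJ)/def2-SVP in the gas phase on the substituted carbon at substituted carbon path, -77.4 kcal/mol, and that on the substituted carbon at unsubstituted carbon path, -76.7 kcal/mol, are about the same. A final comparison concerns the level that supplied the geometries, where the barrier in electronic energy above the separated molecules at B3LYP-D3(BJ)/def2-SVP in the gas phase on the substituted carbon at substituted carbon path, 0.0 kcal/mol, and that on the substituted carbon at unsubstituted carbon path, 0.7 kcal/mol, are about the same.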